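`C/[N:5]=[N+:2](\C)[N-:1]c1ccccc1.FC(F)[C:9]#[CH:8]>>C[N:5]1[N:2](C)[N:1](c2ccccc2)[CH:8]=[C:9]1C(F)F`

`C/[N:5]=[N+:2](\C)[N-:1]c1ccccc1.FC(F)(F)[C:9]#[CH:8]>>C[N:5]1[N:2](C)[N:1](c2ccccc2)[CH:8]=[C:9]1C(F)(F)F`

The pair shown is made of two reactions of a single class: from left to right as drawn, a 1,3-dipolar cycloaddition of an azimine to an alkyne each time.

One atom separates the two drawings: a hydrogen on the side-chain carbon of the difluoromethyl member is a fluorine in the trifluoromethyl member, which turns the difluoromethyl group into a trifluoromethyl group. On the left-hand side of each member stand two separate molecules. The azimine is an open chain of three nitrogen atoms, N5, N2 and N1, with a methyl group on N5, a methyl group on N2 and a phenyl group on N1; N2 carries a positive formal charge and N1 a negative one. The alkyne has its triple bond between C9 and C8, a hydrogen on C8 and the changed group on C9. On the right-hand side of each member stands one molecule, a five-membered ring of N5, N2, N1, C8 and C9. In both members two new bonds form, N5-C9 and N1-C8, and these close the ring. N5-N2 drops from a double to a single bond, and C9-C8 drops from a triple to a double bond. The formal charges on N2 and N1 are gone. The changed group stands directly on C9, an atom whose bonds change: on the left-hand side C9 is an alkyne carbon, and on the right-hand side it is the ring carbon bonded to N5.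

What is compared throughout is the reaction energy at B3LYP-D3(BJ)/def2-SVP in the gas phase; a reaction energy is, for both members, the difference between the separate, relaxed molecules of the two sides, left-hand side subtracted from right-hand side; the same structures, optimised at B3LYP-D3(BJ)/def2-SVP, are used for both kinds of energy, and the harmonic frequencies come from that level; a difference of 1.0 kcal/mol or less is too close to call; above that, the lower reaction energy is the more negative or less positive one; the conditions behind a free energy are an ideal gas at 1 atm for each molecule, and 298.15 K; where two molecules become one, the free motion of two is traded for vibration in one, and the entropy so lost puts the reaction energy in free energy above the electronic one.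

In electronic energy the reaction energy of the difluoromethyl member is -72.5 kcal/mol and that of the trifluoromethyl member -63.7 kcal/mol; the two differ by 8.8 kcal/mol, with the difluoromethyl member the lower.

The reaction energies in free energy are -55.2 kcal/mol (the difluoromethyl member) and -47.5 kcal/mol (the trifluoromethyl member): a difference of 7.7 kcal/mol, and the difluoromethyl member lies lower.

Subtracting the difluoromethyl member's reaction energy from the trifluoromethyl member's gives the energy of a formal exchange: the trifluoromethyl member's reaction forwards, the difluoromethyl member's backwards.

The difluoromethyl member's reaction energy shifts by +17.3 kcal/mol between electronic energy and free energy; the trifluoromethyl member's shifts by +16.2 kcal/mol; the difference was +8.8 kcal/mol and becomes +7.7 kcal/mol: a change of 1.1 kcal/mol.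

From 377 reactions of this class 570 pairs were formed and counted: a reaction energy shifts by 17.1 kcal/mol in the median, a difference by 0.7 kcal/mol (sizes only); eight in ten differences change by 1.3 kcal/mol at most; a lower member can be named in electronic energy in 447 pairs: in free energy the same member is lower in 418, the other in 1, and the call is too close in 28; that count includes this pair.

Looking ahead to the next pair of this class, the difference in free energy can be put equal to the one in electronic energy, a rule that is off by 1.3 kcal/mol or less eight times out of ten; in 418 of the 447 ranked pairs the lower member stays the same; for a single reaction energy the median shift is 17.1 kcal/mol, two times the difference's 0.7 kcal/mol or more; agreement between the two settings is counted; the accuracy of the harmonic treatment is a separate matter.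

In this pair the difference changes by 1.1 kcal/mol, within the rule's 1.3 kcal/mol; and the difluoromethyl member keeps the lower reaction energy from electronic energy to free energy.

How often such an estimate holds was counted on some computed cases of the class; for further cases it may hold less often.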